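Look with me at the ring of six reacting atoms at the saddle point of this step, `C/[CH:9]=[CH:2]\[CH:8]=[CH2:3].c1coc([CH:1]=[O:5])n1>>C[C@H:9]1[CH:2]=[CH:8][CH2:3][O:5][C@H:1]1c1ncco1`: C9, C2, C8, C3, O5 and C1. The step drawn here, read from left to right, is a hetero-Diels-Alder reaction of a diene with a heterodienophile.

What can you read off the drawing alone? Two bonds form, C9-C1 and C3-O5. C2-C8 rises to a double bond. C9-C2 and C8-C3 each drop to a single bond, and C1-O5 drops to a single bond as well. The methyl group stays on C9, and the five-membered ring with its oxygen and nitrogen stays on C1. You are looking at the exo saddle point.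

Where do the structures come from? The saddle point and the minima on both sides were optimised at B3LYP-D3(BJ)/def2-SVP, and every other level you meet today is a single point on those structures. That leaves you three questions. How high is the barrier at each level? What energy separates the two sides? And how far does each barrier lie from the value at the geometry's own level?

Let us fix the convention: unless something else is named, barriers are counted from the separated molecules and given in electronic energy, in the gas phase, at B3LYP-D3(BJ)/def2-SVP.

Now for the first question. In the calculation, with the saddle point and the minima on both sides kept as optimised at B3LYP-D3(BJ)/def2-SVP, the barrier in electronic energy above the separated molecules in the gas phase comes to 23.7 kcal/mol at B3LYP-D3(BJ)/def2-SVP, 32.5 kcal/mol at B3LYP/6-31G(d), 26.4 kcal/mol at M06-2X/6-311+G(d,p), 24.5 kcal/mol at M06-2X/6-31G(d), 29.3 kcal/mol at ωB97X-D/6-311+G(d,p) and 30.9 kcal/mol at ωB97X-D/def2-TZVP.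

And the second question? Your starting value is a reaction energy of -24.1 kcal/mol at B3LYP-D3(BJ)/def2-SVP in the gas phase, in electronic energy, between the separate, relaxed molecules of the two sides. The first single point brings a reaction energy of -15.4 kcal/mol at B3LYP/6-31G(d)//B3LYP-D3(BJ)/def2-SVP in the gas phase, in electronic energy, between the separate, relaxed molecules of the two sides. Next you meet a reaction energy of -27.8 kcal/mol at M06-2X/6-311+G(d,p)//B3LYP-D3(BJ)/def2-SVP in the gas phase, in electronic energy, between the separate, relaxed molecules of the two sides. The single point after it gives a reaction energy of -31.8 kcal/mol at M06-2X/6-31G(d)//B3LYP-D3(BJ)/def2-SVP in the gas phase, in electronic energy, between the separate, relaxed molecules of the two sides. Then comes a reaction energy of -25.3 kcal/mol at ωB97X-D/6-311+G(d,p)//B3LYP-D3(BJ)/def2-SVP in the gas phase, in electronic energy, between the separate, relaxed molecules of the two sides. The list closes with a reaction energy of -24.0 kcal/mol at ωB97X-D/def2-TZVP//B3LYP-D3(BJ)/def2-SVP in the gas phase, in electronic energy, between the separate, relaxed molecules of the two sides.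

That brings you to the third question, and you take the levels in the same order. First, with B3LYP-D3(BJ)/def2-SVP as the reference, B3LYP/6-31G(d)//B3LYP-D3(BJ)/def2-SVP gives a barrier, counted from the separated molecules, that is 8.8 kcal/mol higher, in electronic energy in the gas phase. Second, with B3LYP-D3(BJ)/def2-SVP as the reference, M06-2X/6-311+G(d,p)//B3LYP-D3(BJ)/def2-SVP gives a barrier, counted from the separated molecules, that is 2.7 kcal/mol higher, in electronic energy in the gas phase. Third, with B3LYP-D3(BJ)/def2-SVP as the reference, M06-2X/6-31G(d)//B3LYP-D3(BJ)/def2-SVP moves the barrier, counted from the separated molecules, by no more than 0.8 kcal/mol, in electronic energy in the gas phase: the two values count as about the same. Fourth, with B3LYP-D3(BJ)/def2-SVP as the reference, ωB97X-D/6-311+G(d,p)//B3LYP-D3(BJ)/def2-SVP gives a barrier, counted from the separated molecules, that is 5.6 kcal/mol higher, in electronic energy in the gas phase. Finally, with B3LYP-D3(BJ)/def2-SVP as the reference, ωB97X-D/def2-TZVP//B3LYP-D3(BJ)/def2-SVP gives a barrier, counted from the separated molecules, that is 7.2 kcal/mol higher, in electronic energy in the gas phase.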